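Structures before anything else: `CC(=O)/[CH:9]=[N+:1](/C)[O-:2].COCC[C:4]#[CH:3]>>COCC[C:4]1=[CH:3][C@H:9](C(C)=O)[N:1](C)[O:2]1`. On the left, C9 carries the acetyl group and one hydrogen and is double-bonded to N1. N1 carries a methyl group and the formal positive charge, and O2, bonded to N1, carries the formal negative charge. In the other molecule, C3 is the alkyne end with its hydrogen, and C4 carries a two-carbon chain that ends in a methoxy group.

Now the right-hand side. Two bonds form, C9-C3 and O2-C4, and they close a ring of five atoms as drawn. C9-N1 drops to a single bond, and the triple bond C3-C4 ends up as a double bond. The formal charges on N1 and O2 are gone, C3 still has its hydrogen, and C9 still has the acetyl group.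

As drawn, from left to right, this step is a 1,3-dipolar cycloaddition of a nitrone to an alkyne.

At the saddle point the reacting atoms form a ring of five atoms, and the arrangement is s-trans: the carbonyl group on C9 has its oxygen on the side of its bond to C9 away from the double bond C9-N1. That saddle point and the minima on both sides were optimised at B3LYP-D3(BJ)/def2-SVP. Every other level here is a single point on those geometries.

Open questions for my notes: how high is the barrier at each level, what is the reaction energy at each level, and how far does each single point stand from the level of the geometry?

Here the level is B3LYP-D3(BJ)/def2-SVP in the gas phase, energies are told in electronic energy and a barrier is measured from the separated molecules, save where something else is named. The step starts with a barrier of 5.9 kcal/mol at B3LYP-D3(BJ)/def2-SVP in the gas phase, in electronic energy, above the separated molecules. The next single point shows a barrier of 15.9 kcal/mol at B3LYP/def2-SVP//B3LYP-D3(BJ)/def2-SVP in the gas phase, in electronic energy, above the separated molecules. The third level gives a barrier of 12.6 kcal/mol at M06-2X/def2-TZVP//B3LYP-D3(BJ)/def2-SVP in the gas phase, in electronic energy, above the separated molecules.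

Now the far end of the path, the ring product against the two starting molecules. The step has a reaction energy of -50.0 kcal/mol at B3LYP-D3(BJ)/def2-SVP in the gas phase, in electronic energy, between the separate, relaxed molecules of the two sides. The next single point shows a reaction energy of -41.9 kcal/mol at B3LYP/def2-SVP//B3LYP-D3(BJ)/def2-SVP in the gas phase, in electronic energy, between the separate, relaxed molecules of the two sides. The third level gives a reaction energy of -49.0 kcal/mol at M06-2X/def2-TZVP//B3LYP-D3(BJ)/def2-SVP in the gas phase, in electronic energy, between the separate, relaxed molecules of the two sides.

Back to the barrier, level against level, in the same order. Taking the second level, in electronic energy in the gas phase, the change from B3LYP-D3(BJ)/def2-SVP to B3LYP/def2-SVP//B3LYP-D3(BJ)/def2-SVP raises the barrier, counted from the separated molecules, by 10.0 kcal/mol. Then, for the third, in electronic energy in the gas phase, the change from B3LYP-D3(BJ)/def2-SVP to M06-2X/def2-TZVP//B3LYP-D3(BJ)/def2-SVP raises the barrier, counted from the separated molecules, by 6.7 kcal/mol.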